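In a review of how barriers are quoted, a small unimolecular case serves well, and its structures come first: `O=[C:2]1[CH:8]=[CH:3][C@H:5]1c1cccnc1>>O=[C:2]=[CH:8]/[CH:3]=[CH:5]\c1cccnc1`. On the left, C2 is a carbonyl carbon in a four-membered ring, bonded to the oxygen, to C8 and to C5. C5 is the saturated ring carbon, and it bears one hydrogen and a pyridine ring. C8 and C3 share the double bond of the ring. Reading across the arrow, C2-C5 breaks, so the ring opens. C2-C8 rises to a double bond, C3-C5 rises to a double bond, and C8-C3 drops to a single bond. As drawn, from left to right, this step is an electrocyclic ring opening of a cyclobutenone to a vinylketene.

How high is the barrier to this change, and which of the several figures for one saddle point does that phrase mean? A convention has to be named at the outset: unless something else is named, barriers are counted from the reactant at its lowest located minimum and given in electronic energy, in the gas phase, at ωB97M-V/def2-TZVP//B3LYP-D3(BJ)/def2-SVP. On that convention, the calculation finds a 28.9 kcal/mol barrier above the reactant at its lowest located minimum, in electronic energy at ωB97M-V/def2-TZVP//B3LYP-D3(BJ)/def2-SVP in the gas phase.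

What becomes of this figure as the kind of energy changes? With zero-point energy, the saddle point stands at a 27.1 kcal/mol barrier above the reactant at its lowest located minimum, in electronic energy with zero-point energy at ωB97M-V/def2-TZVP//B3LYP-D3(BJ)/def2-SVP in the gas phase. Enthalpy places it at a 27.1 kcal/mol barrier above the reactant at its lowest located minimum, in enthalpy at ωB97M-V/def2-TZVP//B3LYP-D3(BJ)/def2-SVP in the gas phase. Free energy brings a 27.3 kcal/mol barrier above the reactant at its lowest located minimum, in free energy (harmonic, 1 atm) at ωB97M-V/def2-TZVP//B3LYP-D3(BJ)/def2-SVP in the gas phase. A separate treatment of the low modes gives a 27.2 kcal/mol barrier above the reactant at its lowest located minimum, in free energy (low modes after Grimme, 1 atm) at ωB97M-V/def2-TZVP//B3LYP-D3(BJ)/def2-SVP in the gas phase.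

One choice remains among these kinds of energy. The standard state names the reference to which a free energy refers: for a dissolved species it is a fixed concentration, and for a gas a fixed pressure. The harmonic free energy on the concentration reference comes to a 27.3 kcal/mol barrier above the reactant at its lowest located minimum, in free energy (harmonic, 1 M) at ωB97M-V/def2-TZVP//B3LYP-D3(BJ)/def2-SVP in the gas phase. With the low modes treated separately as well, the computed figure is a 27.2 kcal/mol barrier above the reactant at its lowest located minimum, in free energy (low modes after Grimme, 1 M) at ωB97M-V/def2-TZVP//B3LYP-D3(BJ)/def2-SVP in the gas phase.

The same moves can also be stated directly as shifts. Going from electronic energy to electronic energy with zero-point energy at B3LYP-D3(BJ)/def2-SVP in the gas phase lowers the barrier, counted from the reactant at its lowest located minimum, by 1.8 kcal/mol. Going from electronic energy to free energy (low modes after Grimme, 1 M) at B3LYP-D3(BJ)/def2-SVP in the gas phase lowers the barrier, counted from the reactant at its lowest located minimum, by 1.7 kcal/mol.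

From where is the barrier counted? The figures so far start from the reactant at its lowest located minimum. The path itself has a minimum at its reactant end, and that is a starting point of its own. Counted from there, the calculation places the saddle point at a 28.8 kcal/mol barrier above the minimum at the reactant end of the path, in electronic energy at ωB97M-V/def2-TZVP//B3LYP-D3(BJ)/def2-SVP in the gas phase.

Where does the step lead? On the right of the arrow stands `O=C=C/C=C\c1cccnc1`, with its ring gone. The step has a -3.2 kcal/mol reaction energy between the minima at the two ends of the path, in electronic energy at ωB97M-V/def2-TZVP//B3LYP-D3(BJ)/def2-SVP in the gas phase. The step also has a -7.2 kcal/mol reaction energy between the minima at the two ends of the path, in electronic energy at B3LYP-D3(BJ)/def2-SVP in the gas phase.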